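Let us start with what the drawing gives us. The first molecule is `[H]/N=C(\C)[CH:6](C)[NH2:5]`. C6 carries a methyl group, the hydrogen H6, the amino nitrogen N5, and as its other neighbour the carbon of an imine group. N5 bears H5 and a second hydrogen that stays where it is. The second molecule is `N[C:7]#[N:9]`: the nitrile carbon C7 has an amino group on one side and the nitrile nitrogen N9 on the other.

Now the products, `[H]/[N:5]=[C:6](C)\C(C)=N\[H]` and `[H]/[N:9]=[CH:7]/N`. Two hydrogens have changed molecules. C6-H6 breaks and N5-H5 breaks, while C7-H6 forms and N9-H5 forms. C6-N5 rises to a double bond, and the triple bond between C7 and N9 is drawn as a double bond in the product. If we write the reacting atoms in a loop, C6, H6, C7, N9, H5, N5, we get a ring of six atoms at the transition state.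

What would one say from the structures alone? The forecaster reasoned that the two hydrogens are unlike each other. It thought that H5 would travel as a proton from nitrogen to nitrogen and should move readily. H6 was pictured as a hydride-like hydrogen, and the forecaster judged C6 a decent donor of it but C7 a weak acceptor. The forecaster concluded that the proton shift would come first and the hydride shift would come second, so the path should run in two stages through one saddle point. For H6 itself, the forecaster argued that C6-H6 would have to lengthen before bonding to C7 could appear, so the breaking should precede the forming. The forecaster assumed that the conjugation won in the diimine would balance what the nitrile gives up, so the transition state should sit midway. Such transfers between neutral molecules were expected to be costly.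

Before we walk the path we fix our conventions: the level is B3LYP-D3(BJ)/def2-SVP in the gas phase and the energies are given in electronic energy, unless something else is named; a barrier is counted from the complex of the two partners. In addition, the charges are IAO charges and the bond orders are of Wiberg's kind, in the IAO basis.

We begin at the reactant end and look at how the two hydrogens stand between their old and new partners: 2% into the stretch of the path in which the bonds change, the electronic energy at B3LYP-D3(BJ)/def2-SVP in the gas phase stands at 21.5 kcal/mol above the complex of the two partners; C7-H6 is 1.93 Å long (bond order 0.04), N9-H5 is 2.04 Å long (0.04), C6-H6 is 1.12 Å long (0.85), N5-H5 is 1.02 Å long (0.88).

Next we go to the other end of that stretch and look at the same four bonds: 100% into that stretch the energy stands at 12.3 kcal/mol; C7-H6 is 1.10 Å long (bond order 0.89), N9-H5 is 1.03 Å long (0.85), C6-H6 is 2.07 Å long (0.02), N5-H5 is 1.93 Å long (0.07).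

Where does the saddle point sit between these two ends? In the calculation, the transition state comes at 44% of the stretch of the path in which the bonds change. On that location, the blind forecast that the transition state would be central holds: judged by how far the bond changes have come, the transition state is central.

How do the four bonds stand at that saddle point? For the carbon-bound hydrogen, C6-H6 and C7-H6 are about equally far along at the transition state. Setting the two hydrogens side by side, C6-H6 is further along than N5-H5 at the transition state, and at the transition state, N9-H5 is less advanced than C7-H6. So the forecast that the proton shift would come first does not hold.

As for the sequence on H6, the blind forecast that C6-H6 would change before C7-H6 along the path stays open: the calculation does not settle it. The forecast that the path would run in two stages does not hold: the path has a single stage.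

What remains is the height of the climb. The top of this path corresponds to a barrier of 41.2 kcal/mol in electronic energy above the complex of the two partners at B3LYP-D3(BJ)/def2-SVP in the gas phase. A single point on the same geometry yields a barrier of 50.8 kcal/mol in electronic energy above the complex of the two partners at ωB97M-V/def2-TZVP//B3LYP-D3(BJ)/def2-SVP in the gas phase. Concerning the height, the blind forecast of 36.0 kcal/mol for the barrier in electronic energy above the complex of the two partners at B3LYP-D3(BJ)/def2-SVP in the gas phase was 5.2 kcal/mol too low.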